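`CN(C)[C:3]1=[N:1][C:9]1(C)[CH2:8]C`

A dimethylamino group sits on C3 of the three-membered ring in `CN(C)[C:3]1=[N:1][C:9]1(C)[CH2:8]C>>CN(C)[C:3]1([CH2:8]C)[N:1]=[C:9]1C`, and the neighbouring ring carbon C9 carries a methyl group and an ethyl group, the latter attached through its methylene carbon C8. The steps of its class are taken from two public data sets and computed anew: those in which the same pattern of bonds between the same elements forms, breaks and changes in order. The ring of the reactant holds two carbons and one nitrogen. C3 and N1 are joined by a double bond, C9 and N1 by a single bond, and a single bond links the two ring carbons. C3 has three neighbours: N1, C9 and the nitrogen of the dimethylamino group. C9 is a saturated carbon with four neighbours: N1, C3, the methyl carbon and C8. Neither C3 nor C9 bears a hydrogen, and N1 has the two ring carbons as its only neighbours. C8 carries two hydrogens and the terminal methyl of the ethyl group, and its remaining bond runs to C9. In this step the whole ethyl group shifts from C9 to the adjacent ring carbon C3: C9-C8 breaks and C8-C3 forms. Within the ring, C3-N1 drops to a single bond and C9-N1 rises to a double bond. The bond between the two ring carbons stays in place, so the ring keeps its three atoms. No bond to hydrogen changes, and the dimethylamino group and the methyl group keep their bonds to the ring. New in the product is the double bond between N1 and C9, with the methyl group as the sole substituent on C9, while C3 now bears both the dimethylamino group and the ethyl group. Electronic energies in the gas phase, barriers from the minimum at the reactant end of the path; both levels on geometries from B3LYP-D3(BJ)/def2-SVP. Between M06-2X/def2-TZVP and ωB97M-V/def2-TZVP this step's barrier moves by +1.0 kcal/mol: from 84.5 kcal/mol to 85.5 kcal/mol. Eight of ten of the 135 steps of its class computed alike show a move between -1.7 kcal/mol and +2.5 kcal/mol, with a median of +0.7 kcal/mol: this step lies inside that span. In eight of ten or more of these steps the class's median, added to the barrier at M06-2X/def2-TZVP, gave the barrier at ωB97M-V/def2-TZVP to within 2.4 kcal/mol: on a next step of the class computed alike allow for that much. For this step the sum is 85.2 kcal/mol and the barrier at ωB97M-V/def2-TZVP 85.5 kcal/mol: 0.3 kcal/mol apart, within the allowance; with nothing added the two barriers lie 1.0 kcal/mol apart; this step is one of the 135 steps counted.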